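`C[Si:8](C)(C)[CH2:1][C:6](C1CC1)=[O:4]>>C[Si:8](C)(C)[O:4][C:6](C1CC1)=[CH2:1]`

`C[Si:8](C)(C)[CH2:1][C:6](CC#N)=[O:4]>>C[Si:8](C)(C)[O:4][C:6](CC#N)=[CH2:1]`

Read from left to right, both reactions drawn here are of one class: each is a 1,3-shift of a silyl group from carbon to oxygen.

Both reactions start from the same core: the silicon Si8 of a trimethylsilyl group is bonded to the methylene carbon C1, C1 is bonded to the carbonyl carbon C6, and O4 is doubly bonded to C6. Each reactant is a ketone with a trimethylsilylmethyl group on one side of the carbonyl. The same bonds change in the cyclopropyl member and the cyanomethyl member. Si8-O4 forms and Si8-C1 breaks, so the silyl group passes from carbon to oxygen across the C1-C6-O4 chain. C1-C6 rises to a double bond and C6-O4 drops to a single bond. The two members differ in one group. The cyclopropyl member carries a saturated ring of three carbon atoms, attached through one ring carbon. The cyanomethyl member carries a methylene unit bearing a cyano group, attached through that methylene carbon. In each member this group stands on C6, an atom that belongs to neither the forming nor the breaking bond and is directly bonded to both C1 and O4. Each product is a silyl enol ether: the terminal methylene C1 is double-bonded to C6, which also bears the varied group and, through O4, the trimethylsilyl group.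

Electronic energy and the level B3LYP-D3(BJ)/def2-SVP apply to every barrier here; two barriers that lie 1.0 kcal/mol or less apart count as too close to call; both members' barriers are counted from the reactant at its lowest located minimum; no structure is optimised anew in the solvent model: the geometries are the gas-phase ones.

In the gas phase, the cyclopropyl member has a barrier of 34.1 kcal/mol and the cyanomethyl member one of 37.6 kcal/mol; the gap is 3.5 kcal/mol, and the lower barrier is the cyclopropyl member's.

For the cyclopropyl member the barrier in a conductor-like polarizable continuum model of toluene is 35.1 kcal/mol, for the cyanomethyl member it is 37.5 kcal/mol; between the two lies a gap of 2.4 kcal/mol, the cyclopropyl member being the lower.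

The change from the gas phase to the conductor-like model of toluene moves the cyclopropyl member's barrier by +1.0 kcal/mol and the cyanomethyl member's by -0.1 kcal/mol: the gap (the cyanomethyl member's barrier less the cyclopropyl member's) goes from +3.5 kcal/mol to +2.4 kcal/mol and so moves by 1.1 kcal/mol.

Among 150 counted pairs that 150 reactions of the class form, the median size of a barrier's move is 0.4 kcal/mol, that of a gap's move 0.3 kcal/mol; 0.6 kcal/mol or less is the move of eight gaps in ten; the order that is called in the gas phase, in 98 pairs, stands in the conductor-like model of toluene in 92, is turned round in none and is too close to call in 6; the class's count takes in this pair too.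

For a further pair of this class, the estimate of the gap in the conductor-like model of toluene is the gap in the gas phase, to within 0.6 kcal/mol in eight cases of ten; a barrier by itself moves by 0.4 kcal/mol in the median, more than a gap (0.3 kcal/mol) but less than twice as far; the 0.6 kcal/mol comes from the spread of the gaps' moves and says nothing of the error of the continuum model.

For this pair the gap's move is 1.1 kcal/mol: beyond the 0.6 kcal/mol that covers eight cases of ten; the order of the two holds, with the cyclopropyl member the lower in the gas phase as in the conductor-like model of toluene.

How often such an estimate holds was counted on some computed cases of the class; for further cases it may hold less often.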